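`c1csc([C:1]#[N+:6][O-:4])c1.C=CC[CH:3]=[CH2:2]`

Five atoms make up the ring in which the bonds change at the saddle point: C1, N6, O4, C3 and C2, labelled in `c1csc([C:1]#[N+:6][O-:4])c1.C=CC[CH:3]=[CH2:2]>>C=CC[C@H:3]1[O:4][N:6]=[C:1](c2cccs2)[CH2:2]1`. As drawn, from left to right, this step is a 1,3-dipolar cycloaddition of a nitrile oxide to an alkene.

What can be read from the drawing alone? C1 carries the thiophene ring and is joined to N6, and N6 to O4. Two bonds form: C1-C2 and O4-C3. C2-C3 drops to a single bond, and C1-N6 drops from a triple to a double bond. The other double bond of the chain, in the allyl group on C3, is drawn alike on both sides.

A careful reader asks next where the energies come from. The saddle point and the minima on both sides were optimised at B3LYP-D3(BJ)/def2-SVP, and the other three levels are single points on those geometries. Which way does each of these levels shift the barrier, and by how much? What are the barriers themselves? One convention comes before any energy: unless the sentence names something else, read every energy as electronic energy at B3LYP-D3(BJ)/def2-SVP in the gas phase and every barrier as measured from the separated molecules.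

Begin with the level that differs from the optimisation in both method and basis set. With B3LYP-D3(BJ)/def2-SVP as the reference, M06-2X/6-311+G(d,p)//B3LYP-D3(BJ)/def2-SVP gives a barrier, counted from the separated molecules, that is 5.1 kcal/mol higher, in electronic energy in the gas phase. The next level keeps the basis set of the optimisation and changes the method. With B3LYP-D3(BJ)/def2-SVP as the reference, ωB97X-D/def2-SVP//B3LYP-D3(BJ)/def2-SVP gives a barrier, counted from the separated molecules, that is 3.8 kcal/mol higher, in electronic energy in the gas phase. Then comes that same method with its basis set changed. With B3LYP-D3(BJ)/def2-SVP as the reference, ωB97X-D/def2-TZVP//B3LYP-D3(BJ)/def2-SVP gives a barrier, counted from the separated molecules, that is 6.0 kcal/mol higher, in electronic energy in the gas phase.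

Those are shifts, and a shift needs its reference. What, then, are the barriers? The reference is an 8.5 kcal/mol barrier above the separated molecules, in electronic energy at B3LYP-D3(BJ)/def2-SVP in the gas phase. In the same order of levels, the calculation next has a 13.6 kcal/mol barrier above the separated molecules, in electronic energy at M06-2X/6-311+G(d,p)//B3LYP-D3(BJ)/def2-SVP in the gas phase. Then stands a 12.3 kcal/mol barrier above the separated molecules, in electronic energy at ωB97X-D/def2-SVP//B3LYP-D3(BJ)/def2-SVP in the gas phase. The last of the series is a 14.5 kcal/mol barrier above the separated molecules, in electronic energy at ωB97X-D/def2-TZVP//B3LYP-D3(BJ)/def2-SVP in the gas phase.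

One question remains, about the product `C=CC[C@@H]1CC(c2cccs2)=NO1`, whose drawn ring holds five atoms: what energy separates it from the two reactants? The reference level brings a reaction energy that comes to -47.5 kcal/mol between the separate, relaxed molecules of the two sides, in electronic energy at B3LYP-D3(BJ)/def2-SVP in the gas phase. The first single point brings a reaction energy that comes to -53.3 kcal/mol between the separate, relaxed molecules of the two sides, in electronic energy at M06-2X/6-311+G(d,p)//B3LYP-D3(BJ)/def2-SVP in the gas phase. The second brings a reaction energy that comes to -54.2 kcal/mol between the separate, relaxed molecules of the two sides, in electronic energy at ωB97X-D/def2-SVP//B3LYP-D3(BJ)/def2-SVP in the gas phase. The third brings a reaction energy that comes to -49.9 kcal/mol between the separate, relaxed molecules of the two sides, in electronic energy at ωB97X-D/def2-TZVP//B3LYP-D3(BJ)/def2-SVP in the gas phase.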